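Let me work this through, one step at a time. I look at what the forecaster saw: `[F:3][C:5][F:8].CC(C)(c1cccc(F)c1)[C:6]#[CH:1]>>CC(C)(c1cccc(F)c1)[C:6]1=[CH:1][C@@:5]1([F:3])[F:8]`. The step drawn here, read from left to right, is an addition of a singlet carbene to an alkyne (a cyclopropene forms). Partner A is `[F:3][C:5][F:8]`, which bears F3, C5 and F8, and partner B is `[CH:1]#[C:6]C(C)(C)c1cccc(F)c1`, which bears C1 and C6.

The forecaster pictured C5 adding across the triple bond. I read the drawing next. C5 carries two fluorines. C1 carries a hydrogen and nothing else. C6 carries a quaternary carbon with two methyl groups and the fluorinated aryl ring. Two bonds form, C5-C1 and C5-C6. The product holds a three-membered ring.

Now the height of the barrier, as a forecaster would argue it. The forecaster reasoned that the fluorines would donate lone-pair density into the empty orbital of C5. It concluded that this would blunt the carbene and slow its reaction. The forecaster judged that an alkyne would be a less willing partner than an alkene, because its pi system would be tighter. A real barrier should therefore stand in the way.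

Then the geometry. The forecaster expected the two forming bonds to differ in length. It reasoned that C1 would be the more accessible end of the triple bond. C5 should therefore sit closer to C1 than to C6 at the transition state.

Then the position of the transition state. The forecaster reasoned that making two carbon-carbon sigma bonds from a carbene and a pi bond would release a great deal of energy. It concluded that the transition state should be early.

I commit to nothing beyond that and open the calculation. I start with C5-C1. The optimised structure has a C5-C1 distance of 2.49 Å at the transition state. The forecast of 2.20 Å for C5-C1 came out 0.29 Å too short.

C5-C6 is my next stop. In the calculation, that bond shows a C5-C6 distance of 1.96 Å. The forecast of 2.60 Å for C5-C6 came out 0.64 Å too long. C5-C1 at the transition state, 2.49 Å, is longer than C5-C6, 1.96 Å. For scale, the closed ring has a C5-C1 distance of 1.45 Å at the product end of the path and a C5-C6 distance of 1.45 Å.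

Distances are one measure. I want the bonding too. By bond order is meant the Wiberg bond order in the IAO basis, by charge the IAO charge. The two new ring bonds show a bond order of 0.35 for C5-C1 at the transition state and a bond order of 0.40 for C5-C6. The C1-C6 bond, drawn triple in partner B, shows a bond order of 2.48 for C1-C6. The two bonds to fluorine show a bond order of 1.05 for F3-C5 and a bond order of 1.05 for C5-F8. Along the path the bonds change in one stage.

How far along is the transition state? C5-C1 stands at 33% of its change in bond order at the transition state, and C5-C6 stands at 40% of its change in bond order. On average the two forming bonds stand at 36% of their change in bond order. The blind forecast that the transition state would be early holds: the transition state is early.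

Which way has the charge moved? I begin with the frontier orbitals. I need the energy convention for that. Energies are given in electronic energy at B3LYP-D3(BJ)/def2-SVP in the gas phase, unless something else is named, and a barrier is counted from the separated molecules. The gap from the HOMO of partner A to the LUMO of partner B, 7.6 eV, is larger than the gap from the HOMO of partner B to the LUMO of partner A, 4.4 eV. Partner B has given up 0.12 e of charge at the transition state, and partner A has taken up 0.12 e of charge at the transition state. On C5 I find a charge of 0.35 e on C5 at the reactant end of the path and a charge of 0.32 e on C5 at the transition state. On C1 I find a charge of -0.25 e on C1 at the reactant end of the path and a charge of -0.18 e on C1 at the transition state.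

One question remains: how high is the climb? The whole step comes to a reaction energy of -57.8 kcal/mol in electronic energy between the separate, relaxed molecules of the two sides at B3LYP-D3(BJ)/def2-SVP in the gas phase. The climb to the transition state comes out as a barrier of 5.7 kcal/mol in electronic energy above the separated molecules at B3LYP-D3(BJ)/def2-SVP in the gas phase. The blind forecast of 13.0 kcal/mol for the barrier in electronic energy above the separated molecules at B3LYP-D3(BJ)/def2-SVP in the gas phase came out 7.3 kcal/mol too high. With the geometries unchanged, a better level, ωB97M-V/def2-TZVP, gives this step a barrier of 12.3 kcal/mol and a reaction energy of -51.0 kcal/mol.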